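Take the drawn reaction, `C(=O)(c1ccc(cc1)-[c:9]1[n:10][n:2][c:4](C)[n:1][n:11]1)NCCC[C@@H](C(=O)N)N1CCCC1=O.[CH:8]1=[CH:7]CC1>>O=C(N)[C@@H](N1C(=O)CCC1)CCCNC(=O)c1ccc(cc1)[C@:9]12[N:10]=[N:2][C@@:4](C)([C@@H:7]3[C@H:8]2CC3)[N:1]=[N:11]1`, and begin with the bonds: C9-C8 forms and C4-C7 forms. Read left to right, the step is a cycloaddition of an alkene to a tetrazine, as far as the bicycle that still holds nitrogen. What happens to the bonds around those four carbons? No two bonded atoms come apart in the drawing, so you follow the changes of order instead. C8-C7 drops to a single bond. In the nitrogen ring, C4-N2, C4-N1, N10-C9 and C9-N11 drop to single bonds, while N2-N10 and N11-N1 rise to double bonds.

Now look at what sits on the reacting atoms. The substrate carries a six-membered ring of four nitrogens and two carbons. C4 bears a methyl group. C9 bears a benzene ring, and that ring holds an amide side chain. The cyclobutene is a four-membered ring, and its alkene carbons, C7 and C8, each carry one hydrogen. So the two ends of the nitrogen ring carry different groups, and you have some questions to ask. Are the two new bonds equal at the transition state? Which partner gives electrons? How high is the barrier, and where does the step finish? The neural network potential OrbMol v2 provided the energies and coordinates. The potential imitates ωB97M-V with def2-TZVPD. A small network taught on like steps at the potential's target DFT level corrected geometries and energies alike.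

Take the distances to begin with. How close are the carbons at the saddle point? C9-C8 at the saddle, 2.17 Å, is longer than C4-C7, 2.12 Å. Compare the product, which has a C9-C8 length of 1.55 Å at the path's end and C4-C7 measuring 1.54 Å at the end of the path.

What about the bond orders? For these numbers, the charges and the Wiberg bond orders are from GFN2-xTB. The two new bonds show a C9-C8 bond order of 0.28 at the transition state and a C4-C7 bond order of 0.31. The alkene carbons share a C8-C7 bond order of 1.52. At C9 the nitrogen ring has an N10-C9 bond order of 1.23 and a C9-N11 bond order of 1.23. At C4 you find a C4-N2 bond order of 1.23 and a C4-N1 bond order of 1.23. Between the nitrogens stand an N2-N10 bond order of 1.54 and an N11-N1 bond order of 1.54.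

Which partner gives electrons, then? The cyclobutene has given up electron density at the transition state, and the substrate has taken up electron density at the transition state.

That leaves the energies, so how high is the step? Here barriers count from the complex of the two partners, as gas-phase electronic energy. The computation finds an activation barrier of 15.2 kcal/mol. And where does the step finish? On the product side stands a -23.4 kcal/mol reaction energy, from one end of the path to the other. The start is one located arrangement of the partners, in one conformer, which need not be the lowest.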